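Which groups sit on the reacting atoms? In `C=C[N:1]=[N+:4]=[N-:5]` the chain of three nitrogens runs from N1 through N4 to N5; N1 carries a vinyl group, and N5 is the free end. In `[CH2:6]=[CH:8]N(C)C` the double bond joins C8 and C6; C8 carries the dimethylamino group, and C6 is a methylene end.

What has to happen on the way to `C=C[N:1]1[N:4]=[N:5][CH2:6][C@@H:8]1N(C)C`? N1-C8 forms and N5-C6 forms in the same step, and C8-C6 and N1-N4 each drop to a single bond. The reacting atoms at the saddle point make up a ring of five.

How high would one put the climb from the structures alone? The forecaster reasoned that the filled orbital of the alkene and the empty orbital of the azide would carry the main interaction. It thought that the vinyl group on N1 should help this interaction. The forecaster argued that the azide would have to bend, and that both partners would give up conjugation on the way. The forecaster concluded that a real barrier should remain.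

And the energy of the whole step? The forecaster reasoned that two pi bonds would be traded for two sigma bonds in an unstressed ring. It thought that the weak nitrogen-nitrogen double bond left in the ring and the lost conjugation should limit the release.

One convention comes before any energy: what follows is electronic energy at ωB97M-V/def2-TZVP on geometries from B3LYP-D3(BJ)/def2-SVP in the gas phase wherever nothing else is named, with each barrier counted from the separated molecules.

For the saddle point the calculation finds a barrier of 15.1 kcal/mol in electronic energy above the separated molecules at ωB97M-V/def2-TZVP//B3LYP-D3(BJ)/def2-SVP in the gas phase. On this height, the blind forecast of 17.0 kcal/mol for the barrier in electronic energy above the separated molecules at ωB97M-V/def2-TZVP//B3LYP-D3(BJ)/def2-SVP in the gas phase came out 1.9 kcal/mol too high, which counts as a hit.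

The product side is fixed by a reaction energy of -29.9 kcal/mol in electronic energy between the separate, relaxed molecules of the two sides at ωB97M-V/def2-TZVP//B3LYP-D3(BJ)/def2-SVP in the gas phase. The blind forecast of -26.0 kcal/mol for the reaction energy in electronic energy between the separate, relaxed molecules of the two sides at ωB97M-V/def2-TZVP//B3LYP-D3(BJ)/def2-SVP in the gas phase came out 3.9 kcal/mol too high.

What does the kind of energy do to the same saddle point? To begin with, going from electronic energy to electronic energy with zero-point energy at B3LYP-D3(BJ)/def2-SVP in the gas phase raises the barrier, counted from the separated molecules, by 1.2 kcal/mol. One kind further, going from electronic energy to enthalpy at B3LYP-D3(BJ)/def2-SVP in the gas phase moves the barrier, counted from the separated molecules, by 0.7 kcal/mol, which counts as about the same. Next in line, going from electronic energy to free energy (harmonic, 1 atm) at B3LYP-D3(BJ)/def2-SVP in the gas phase raises the barrier, counted from the separated molecules, by 13.0 kcal/mol.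

What is a standard state? It is the agreed concentration or pressure at which every species is counted, and for dissolved species that is one mole per litre.

With the low modes treated after Grimme, the computed value is a barrier of 27.1 kcal/mol in free energy (low modes after Grimme, 1 M) above the separated molecules at ωB97M-V/def2-TZVP//B3LYP-D3(BJ)/def2-SVP in the gas phase.

What do other levels make of the same geometries? Side by side, with the saddle point and the minima on both sides kept as optimised at B3LYP-D3(BJ)/def2-SVP, the barrier in electronic energy above the separated molecules in the gas phase comes to 8.2 kcal/mol at B3LYP-D3(BJ)/def2-SVP, 8.3 kcal/mol at PBE0-D3(BJ)/def2-SVP, 10.9 kcal/mol at PBE0-D3(BJ)/def2-TZVP, 12.8 kcal/mol at ωB97X-D/6-311+G(d,p) and 15.1 kcal/mol at ωB97M-V/def2-TZVP.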